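`C[C:1](C)=[O+:7][O-:6].Fc1cccc(CC[SH:3])c1`

The bonds to make and to break, C1-S3, O6-H3 and S3-H3, carry their heavy-atom labels in the reaction as drawn: `C[C:1](C)=[O+:7][O-:6].Fc1cccc(CC[SH:3])c1>>C[C:1](C)([O:7][OH:6])[S:3]CCc1cccc(F)c1`. The step drawn here, read from left to right, is an addition of the S-H bond of a single thiol molecule across a carbonyl oxide, computed in the gas phase.

On the left stand two separate molecules, each neutral overall. The first, `C[C:1](C)=[O+:7][O-:6]`, is the carbonyl oxide: C1 carries a double bond to O7, O7 a formal plus charge, and the terminal oxygen O6 a formal minus charge. Two methyl groups sit on C1, which bears no hydrogen. The second, `Fc1cccc(CC[SH:3])c1`, is the thiol: S3 carries H3 and stands at the end of a chain of two methylene groups leading to a benzene ring, with a fluorine on that ring meta to the chain.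

On the right stands a single molecule, `C[C:1](C)([O:7][OH:6])[S:3]CCc1cccc(F)c1`. C1-S3 forms, and this bond joins the carbon of the carbonyl oxide to the sulfur of the thiol. S3-H3 breaks and O6-H3 forms, which carries H3 from sulfur over to the terminal oxygen. C1-O7 drops to a single bond. The formal charges on O7 and O6 are gone in the product as drawn. O6, now bearing the former H3, and O7 make up a hydroperoxide group on C1. S3 has become a thioether sulfur, with C1 on one side and the methylene chain on the other. C1 had three neighbours on the left and has four on the right, the new one being S3.

Geometries, harmonic frequencies and energies are all computed at B3LYP-D3(BJ)/def2-SVP in the gas phase; throughout this class two molecules become one; the two reaction energies told here are taken between the separate, relaxed molecules of the two sides, as the product side's energy less the reactant side's; free energies are for ideal gases at 298.15 K, each species at 1 atm; the entropy term of a correction is minus that temperature times the change of entropy, so a loss of entropy gives it a plus sign. This step has an electronic reaction energy of -40.5 kcal/mol; in free energy it stands at -24.0 kcal/mol: a correction of +16.5 kcal/mol. The entropy term alone comes to +12.6 kcal/mol: the product is one molecule where two moved and turned freely, and that motion is now vibration; zero-point energy and thermal enthalpy make up the other +3.9 kcal/mol of the correction. For the 30,148 computed steps of whatever class in which two molecules become one, the largest with 28 non-hydrogen atoms, +18.1 kcal/mol is the median correction, and from +16.0 kcal/mol to +19.8 kcal/mol lie four in five; without a class to go by, the rule by the count of molecules gives the estimate: the electronic reaction energy plus 18.1 kcal/mol, with a margin of 2.1 kcal/mol. That count is mostly of cycloadditions, though, and a whole class of any kind can lie outside its margin, often at about 15 kcal/mol. The 92 steps counted for this class have their median correction at +17.8 kcal/mol, and four in five of the corrections lie between +17.0 kcal/mol and +19.1 kcal/mol; this step's own correction lies under that range. Knowing the class sharpens the estimate: add 17.8 kcal/mol to the electronic reaction energy of a further step to reach the one in free energy, margin 1.3 kcal/mol, and at least four in five of the counted corrections lie that near the median; a margin here is on the correction alone, not on the reaction energy's own accuracy. On this step, by the count of molecules alone, -40.5 kcal/mol plus 18.1 kcal/mol gives -22.4 kcal/mol, which lies 1.6 kcal/mol from the computed -24.0 kcal/mol: inside the count's margin of 2.1 kcal/mol. The class's rule, worked likewise: -40.5 kcal/mol plus 17.8 kcal/mol gives -22.7 kcal/mol, and that lies 1.3 kcal/mol from the computed -24.0 kcal/mol, inside the class's margin of 1.3 kcal/mol; of the two the class's rule lands nearer; a step beyond the end of the class's range that lies nearer the median can still lie inside the class's margin, which is that range's longer side.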